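Notes for later, starting at the reactant end of the path, where the two molecules are still the ones drawn on the left. The whole step: `CC[N:3]1CCCC1.C[CH2:7][F:2]>>CC[N+:3]1([CH2:7]C)CCCC1.[F-:2]`. The step drawn here, read from left to right, is a Menshutkin reaction (an amine with an alkyl halide).

Left side. The amine is `CC[N:3]1CCCC1`. Its ring has five members, four carbons and one nitrogen, and an ethyl group is bonded to the nitrogen. That nitrogen is N3: neutral, with three bonds, all of them to carbon. The other molecule is `C[CH2:7][F:2]`, a two-carbon chain with a fluorine at one end. C7 is its methylene carbon, bonded to F2, to a methyl group and to two hydrogens. F2 has a single bond to C7 and nothing else bonded to it.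

Right side. The cation `CC[N+:3]1([CH2:7]C)CCCC1` keeps the ring and the original ethyl group, and N3 now has four bonds to carbon and a formal positive charge. Of the two ethyl groups on N3, only the incoming one carries a label, C7. C7 keeps its methyl group and its two hydrogens, and N3 takes the place of F2 on it. The other product, `[F-:2]`, is F2 alone, with a formal negative charge. The overall charge stays zero on both sides, one plus and one minus on the right.

Two bonds change: N3-C7 forms and C7-F2 breaks. Both sit on C7, the atom to keep an eye on. The ring and the methyl groups take no part in the drawn change.

Energies and bond orders come in from here, so the conventions go down once. Unless something else is named, an energy here is an electronic energy at B3LYP-D3(BJ)/ma-def2-SVP (with p functions on hydrogen) in a conductor-like polarizable continuum model of acetonitrile, and a barrier is counted from the complex of the two partners; the geometries were optimised in that medium too. Charges are IAO charges and bond orders are Wiberg bond orders in the IAO basis.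

Look at the two bonds at C7, N3-C7 and C7-F2. 2% into the stretch of the path in which the bonds change, the electronic energy at B3LYP-D3(BJ)/ma-def2-SVP (with p functions on hydrogen) in a conductor-like polarizable continuum model of acetonitrile stands at 7.8 kcal/mol above the complex of the two partners; N3-C7 is 2.54 Å long (bond order 0.05), C7-F2 is 1.48 Å long (0.77).

Where does the transition state lie? The transition state lies at 44% of the stretch of the path in which the bonds change. Judged by how far the bond changes have come, the transition state is central.

How high is the barrier? The calculation finds a barrier of 21.0 kcal/mol in electronic energy above the complex of the two partners at B3LYP-D3(BJ)/ma-def2-SVP (with p functions on hydrogen) in a conductor-like polarizable continuum model of acetonitrile. Next to it stands a barrier of 26.9 kcal/mol in electronic energy above the complex of the two partners at ωB97M-V/def2-TZVP//B3LYP-D3(BJ)/ma-def2-SVP (with p functions on hydrogen) in a conductor-like polarizable continuum model of acetonitrile. Along the path the bonds change in one stage.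

Back to N3-C7 and C7-F2 at C7. 72% into the stretch of the path in which the bonds change, the electronic energy at B3LYP-D3(BJ)/ma-def2-SVP (with p functions on hydrogen) in a conductor-like polarizable continuum model of acetonitrile stands at 13.8 kcal/mol above the complex of the two partners; N3-C7 is 1.87 Å long (bond order 0.68), C7-F2 is 2.19 Å long (0.12). At 72% of that stretch the path is not yet at its end: the energy there lies 21.9 kcal/mol above the minimum at the product end of the path. The calculation gives a reaction energy in electronic energy between the minima at the two ends of the path at B3LYP-D3(BJ)/ma-def2-SVP (with p functions on hydrogen) in a conductor-like polarizable continuum model of acetonitrile that comes to -8.1 kcal/mol.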